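`[H]/N=C(/C)[N@@+:8](N)([CH:4]=C)[CH2-:9]`

Start with what sits around the reacting atoms as drawn: N8 carries a positive charge and four groups, and one of those groups is C9, a methylene carbon with a negative charge right beside that nitrogen: `[H]/N=C(/C)[N@@+:8](N)([CH:4]=C)[CH2-:9]>>[H]/N=C(/C)[N:8](N)[CH2:9][CH:4]=C`. The bonds that change in this step: a carbon-carbon bond forms and a carbon-nitrogen bond breaks; the members of its class, steps that start from one molecule, drawn from a public data set and recomputed here, share this pattern. Membership goes by the changing bonds and by which of them share an atom, not by what else the molecule bears; the largest member has 10 non-hydrogen atoms. The other three groups on N8 are a plain amino group, a vinyl group joined through C4, and a carbon that bears a methyl group and a double bond to an imine nitrogen with its hydrogen. C4 carries one hydrogen and a double bond to a terminal methylene carbon. C9 carries two hydrogens and a single bond to N8. The two opposite formal charges sit on adjacent atoms, and the molecule as a whole is neutral. Both changing bonds meet at C4: N8-C4 breaks and C9-C4 forms, and the vinyl group ends up on the carbon next to the nitrogen it started from. In the product the new bond is C9-C4, and C9 now bears N8, C4 and two hydrogens. N8 carries an allyl group and has no formal charge, and C9 has none either. The geometries come from B3LYP-D3(BJ)/def2-SVP; the barriers, electronic energies in the gas phase, count from the minimum at the reactant end of the path. Between B3LYP/def2-SVP and B3LYP-D3(BJ)/def2-SVP this step's barrier moves by +1.2 kcal/mol: from 9.9 kcal/mol to 11.1 kcal/mol. That move has a median of +0.3 kcal/mol in its class (155 steps computed alike) and runs from -0.3 kcal/mol to +0.8 kcal/mol in eight of ten: this step lies over the upper end of that span. A small median move, +0.3 kcal/mol: the allowance is what to mind; for a next step computed alike expect the barrier at B3LYP-D3(BJ)/def2-SVP within 0.6 kcal/mol of its barrier at B3LYP/def2-SVP plus the class's median: in the class itself that held for eight of ten or more of the steps. 1.2 kcal/mol is this step's miss with nothing added, 0.9 kcal/mol its miss with the median added (9.9 kcal/mol gives 10.2 kcal/mol, against 11.1 kcal/mol at B3LYP-D3(BJ)/def2-SVP); the second is outside the allowance. This step is one of the 155 steps counted.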